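Question: what barrier and what transition state belong to the step `O=[S@@:1]1[O:6][CH2:5][CH:4]=[CH:3][C@@H:8]1c1cccc(Cl)c1>>O=[S:1]=[O:6].Clc1cccc(/[CH:8]=[CH:3]\[CH:4]=[CH2:5])c1`?

On seeing the structures, the forecaster thought that C8-S1 and C5-O6 should stretch unequally. The step drawn here, read from left to right, is a retro-hetero-Diels-Alder loss of sulfur dioxide from a sultine to a diene. The drawing shows a six-membered ring made of S1, O6, C5, C4, C3 and C8. S1 carries a further oxygen outside the ring, C8 carries the chlorophenyl group, and C5 is a methylene. C3 and C4 share the double bond of the ring. Two bonds break, C8-S1 and C5-O6. C3-C4 drops to a single bond, while C8-C3, C4-C5 and O6-S1 each rise to a double bond. S1 and its two oxygens leave as sulfur dioxide, and the four carbons C8, C3, C4 and C5 stay behind as the diene.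

The forecaster reasoned that C8-S1 would be long and weak by nature. It expected the chlorophenyl group on C8 to delocalize the partial radical or positive character at that carbon. From this the forecaster expected C8-S1 to be largely broken at the transition state. The forecaster judged C5-O6 to be a short and strong bond at a plain methylene with no stabilizing substituent. It expected a moderate stretch for that bond.

On the height of the climb, the forecaster reasoned that the weak carbon-sulfur bond would make the ring fragile. It argued that the conjugation of the product diene with the aryl ring would help as well. Sulfur dioxide was thought to be a very stable small molecule. Some activation should still be needed to reach the stretched geometry. From all this the forecaster inferred a figure for the electronic barrier. The forecaster concluded that the transition state would be central, with one bond largely broken and the other moderately stretched.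

For the height of the climb, barriers are counted from the minimum at the reactant end of the path; unless something else is named they are given in electronic energy, in the gas phase, at ωB97M-V/def2-TZVP//B3LYP-D3(BJ)/def2-SVP. The transition state computed for this step is the exo one; the endo one lies lower in energy. In the calculation, keeping the structures of the saddle point and of the minima on both sides as B3LYP-D3(BJ)/def2-SVP gave them, the barrier in electronic energy above the minimum at the reactant end of the path in the gas phase is 22.4 kcal/mol at B3LYP-D3(BJ)/def2-SVP, 19.5 kcal/mol at B3LYP-D3(BJ)/def2-TZVP, 31.2 kcal/mol at M06-2X/def2-TZVP, 30.8 kcal/mol at ωB97X-D/6-311+G(d,p) and 31.7 kcal/mol at ωB97M-V/def2-TZVP. The blind forecast of 24.0 kcal/mol for the barrier in electronic energy above the minimum at the reactant end of the path at ωB97M-V/def2-TZVP//B3LYP-D3(BJ)/def2-SVP in the gas phase came out 7.7 kcal/mol too low. The step as a whole comes with a reaction energy in electronic energy between the minima at the two ends of the path at ωB97M-V/def2-TZVP//B3LYP-D3(BJ)/def2-SVP in the gas phase that comes to 7.7 kcal/mol.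

Next come the two breaking bonds, taken one at a time. The optimised structures have C8-S1 at 1.90 Å at the reactant end of the path and C8-S1 at 2.56 Å at the transition state. The forecast of 2.45 Å for C8-S1 came out 0.11 Å too short, which counts as a hit. The carbon-oxygen bond appears as C5-O6 at 1.43 Å at the reactant end of the path and C5-O6 at 1.89 Å at the transition state. The forecast of 2.05 Å for C5-O6 came out 0.16 Å too long.

What remains is how far each bond has come on the way to the products. Here by bond order is meant the Wiberg bond order in the IAO basis, by charge the IAO charge, at B3LYP-D3(BJ)/def2-SVP. The saddle point has a bond order of 0.28 for C8-S1 at the transition state and a bond order of 0.46 for C5-O6. Along the carbon chain it shows a bond order of 1.38 for C8-C3, a bond order of 1.35 for C4-C5 and a bond order of 1.47 for C3-C4. The sulfur end of the ring contributes a bond order of 1.10 for O6-S1. At that end, S1 carries 1.23 e on S1 at the reactant end of the path and 1.17 e on S1 at the transition state, and O6 carries -0.56 e on O6 at the reactant end of the path and -0.64 e on O6 at the transition state. For the two breaking bonds, C8-S1 stands at 66% of its change in bond order, and C5-O6 stands at 52% of its change in bond order. On average the two breaking bonds stand at 59% of their change in bond order, with a synchronicity of 0.88 at the transition state. The blind forecast that the transition state would be central holds: the transition state is central.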